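The groups at the reacting atoms can be read straight off the drawing: `CO/[C:1](=[N:3]\C)[N-:6][N+:7]#[C:2]C1OCCO1>>CO[c:1]1[n:3](C)[c:2](C2OCCO2)[n:7][n:6]1`. As drawn, from left to right, this step is a ring closure of an N-imidoyl nitrile imine to a 4H-1,2,4-triazole.

C1 carries a methoxy group and is double-bonded to N3, which carries a methyl group. C1 is also joined by a single bond to N6, the nitrogen with the formal negative charge. N6 is bonded to N7, the nitrogen with the formal positive charge, and N7 is triple-bonded to C2. The other substituent on C2 is a five-membered ring of three carbons and two oxygens, attached through the carbon between the two oxygens. The open chain N3, C1, N6, N7, C2 has N3 and C2 at its ends.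

The new bond is C2-N3, which closes a five-membered ring in a product with no formal charges. C1-N3 drops to a single bond, N6-C1 rises to a double bond, and C2-N7, triple in the reactant, is drawn double in the product. N3 now bears its methyl group and single bonds to both ring carbons.

One level throughout, B3LYP-D3(BJ)/def2-SVP, gas phase, geometries and harmonic frequencies included; in this class one molecule passes through the saddle point; each barrier is taken from the reactant at its lowest located minimum. Zero-point energy is what a molecule's vibrations keep at absolute zero; a barrier takes in its change from starting point to saddle point. This step's correction, -0.6 kcal/mol, is the barrier with zero-point energy, 6.9 kcal/mol, less the electronic barrier, 7.5 kcal/mol. The median of the corrections over 65 counted steps of this class is -0.5 kcal/mol; between -0.6 kcal/mol and -0.4 kcal/mol lie four of five; the step told here lies at the lower end of that range. An estimate for a further step of the class: its electronic barrier with 0.5 kcal/mol taken off, give or take 0.1 kcal/mol; at least four counted steps in five bear that out. 7.5 kcal/mol less 0.5 kcal/mol leaves 7.0 kcal/mol; computed: 6.9 kcal/mol; the gap, 0.1 kcal/mol, lies inside the margin.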